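Bonds to make and break in `C1CCC([C@H:6]2O[CH2:9][CH:7]=[CH:1]2)C1>>C1CCC([c:6]2o[cH:9][cH:7][cH:1]2)C1.[H][H]`: H6-H9 forms, while H6-C6 and C9-H9 break. The step drawn here, read from left to right, is a loss of dihydrogen from a five-membered ring (a 1,4-elimination across the ring).

The left side is one molecule, `[CH:7]1=[CH:1][C@@H:6](C2CCCC2)O[CH2:9]1`: a dihydrofuran, a ring of five atoms with one oxygen and one carbon-carbon double bond, carrying a cyclopentyl group. The right side is two molecules: `[cH:7]1[cH:9]o[c:6](C2CCCC2)[cH:1]1`, a furan carrying the cyclopentyl group, and dihydrogen, `[H][H]`. C6 is the ring carbon with the cyclopentyl group on it; as drawn it is a stereocentre, and H6 is its one hydrogen. C9 is a ring methylene, with H9 and a second, unnamed hydrogen on it. The reactant's double bond is C1-C7, and in the drawn product C1-C7 drops to a single bond. C6-C1 rises to a double bond, and C7-C9 rises to a double bond. With H6 gone, C6 is no longer a stereocentre, and the cyclopentyl group stands on a double-bonded ring carbon. With H9 gone, C9 is a ring carbon with one hydrogen.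

Both reaction energies are differences between the separate, relaxed molecules of the two sides, product side less reactant side; the class is one in which one molecule becomes two; the level is B3LYP-D3(BJ)/def2-SVP in the gas phase, for geometries and harmonic frequencies too; each species counts as an ideal gas at 1 atm, 298.15 K. The electronic reaction energy of this step, 12.4 kcal/mol, becomes -2.7 kcal/mol in free energy: the correction amounts to -15.1 kcal/mol. -9.1 kcal/mol is the entropy term by itself: splitting one molecule into two trades vibration for translation and rotation; the remaining -6.0 kcal/mol of the correction comes from zero-point energy and thermal enthalpy. Taking every class together, over 8,144 computed steps in which one molecule becomes two, none larger than 24 non-hydrogen atoms, the middle one of the corrections is -15.1 kcal/mol; four in five stay between -17.1 kcal/mol and -13.3 kcal/mol; for a similar step of a class not counted here: take 15.1 kcal/mol off its electronic reaction energy; margin 2.0 kcal/mol. The margin is too narrow for some kinds of splitting, though, which take off about 18 kcal/mol. The 210 steps counted for this class have their median correction at -14.7 kcal/mol, and four in five of the corrections lie between -15.8 kcal/mol and -14.0 kcal/mol; this step lies inside that range. On a further step of the class the estimate of the reaction energy in free energy is its electronic reaction energy less 14.7 kcal/mol, give or take 1.1 kcal/mol, that range's farthest reach from its median; the margins told here describe the correction's spread, not the reaction energy's accuracy. For this step the coarser estimate, -2.7 kcal/mol, meets the computed value to the tenth. With the class's median instead, 12.4 kcal/mol less 14.7 kcal/mol makes -2.3 kcal/mol, 0.4 kcal/mol away from the computed -2.7 kcal/mol, inside the class's margin of 1.1 kcal/mol; of the two the rule by the count of molecules lands nearer.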